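The methyl member: `CC(C)/[CH:6]=[S+:9]/[O-:4].C[C:3]#[CH:8]>>CC(C)[C@@H:6]1[S:9][O:4][CH:8]=[C:3]1C`

The 3-furyl member: `CC(C)/[CH:6]=[S+:9]/[O-:4].c1cc([C:3]#[CH:8])co1>>CC(C)[C@@H:6]1[S:9][O:4][CH:8]=[C:3]1c1ccoc1`

The two reactions drawn here belong to one class: read from left to right, each is a 1,3-dipolar cycloaddition of a sulfine (a thiocarbonyl oxide) to an alkyne.

Same in both members: the sulfine partner and the two alkyne carbons that react. In the sulfine, C6 carries an isopropyl group and one hydrogen and is double-bonded to S9, and S9 carries O4; as drawn, S9 has the positive formal charge and O4 the negative one. The alkyne is a terminal one: C8 carries its hydrogen and is triple-bonded to C3. Two new bonds form in both members: C6-C3 and O4-C8. Nothing is drawn as breaking outright. C6-S9 drops to a single bond, and C3-C8 goes from triple to double. The difference is one group, on C3: the methyl member has a methyl group there, and the 3-furyl member has a 3-furyl group, a furan ring bonded through one of its carbons. The varied group therefore stands directly on a reacting atom, one end of the new C6-C3 bond. Each product is a neutral five-membered ring of C6, S9, O4, C8 and C3, with a ring double bond between C3 and C8. C8 keeps its hydrogen, C6 its isopropyl group, and the varied group stays on C3.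

The two barriers have one kind of zero: the separated molecules; no structure is optimised anew for either level: the geometries are those of B3LYP-D3(BJ)/def2-SVP; gaps of 1.0 kcal/mol or less are left uncalled; the numbers compared are electronic energies in the gas phase.

At B3LYP-D3(BJ)/def2-SVP one finds a barrier of 13.8 kcal/mol for the methyl member and of 11.4 kcal/mol for the 3-furyl member: the 3-furyl member has the lower one, by 2.4 kcal/mol.

The methyl member's barrier stands at 24.5 kcal/mol and the 3-furyl member's at 22.5 kcal/mol at ωB97M-V/def2-TZVP: the two lie 2.0 kcal/mol apart, and the 3-furyl member has the lower barrier.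

Going from B3LYP-D3(BJ)/def2-SVP to ωB97M-V/def2-TZVP, the barrier of the methyl member moves by +10.7 kcal/mol, that of the 3-furyl member by +11.1 kcal/mol: the gap (the 3-furyl member's barrier less the methyl member's) goes from -2.4 kcal/mol to -2.0 kcal/mol and so moves by 0.4 kcal/mol.

With 562 pairs of 457 reactions of this class counted, a barrier's move has a median size of 10.3 kcal/mol, a gap's move one of 0.5 kcal/mol, and eight of ten gaps move by no more than 1.1 kcal/mol; of the 276 pairs whose gap is called at B3LYP-D3(BJ)/def2-SVP, the order is kept at ωB97M-V/def2-TZVP by 214, turned round by none and too close to call for 62; this pair is among those counted.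

If a further pair of this class is in question, the gap at B3LYP-D3(BJ)/def2-SVP carries over to ωB97M-V/def2-TZVP as it is, within 1.1 kcal/mol in eight cases of ten; against a gap's 0.5 kcal/mol, a barrier's own median move is 10.3 kcal/mol: twice as much or more; how true either level is lies outside these numbers.

The gap of this pair moves by 0.4 kcal/mol, which lies within the 1.1 kcal/mol of eight in ten; and the order stands: the lower barrier is the 3-furyl member's at B3LYP-D3(BJ)/def2-SVP and at ωB97M-V/def2-TZVP.

How often such an estimate holds was counted on some computed cases of the class; for further cases it may hold less often.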